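In `c1cc([C+]([CH:8]=[CH2:7])[CH:9]=[CH2:1])co1>>c1cc(C2=[CH:9][CH2:1][CH2:7][CH+:8]2)co1` the bond to make is C7-C1, none has to break outright, and C7-C8 and C9-C1 each drop to a single bond. As drawn, from left to right, this step is a 4 pi electrocyclic ring closure of a pentadienyl cation. The reactant is a carbocation. Its formal positive charge stands on one unlabelled carbon, and that carbon carries three groups: a furan ring and two vinyl groups. The furan is attached through a ring carbon one atom removed from the ring oxygen, so the oxygen is not next to the cationic carbon. One vinyl group is made of C8 and C7, with C8 on the cationic carbon and C7 as its methylene end. The other is made of C9 and C1, with C9 on the cationic carbon and C1 as its methylene end. Read along the chain, the five carbons run C7, C8, the cationic carbon, C9, C1, and the furan hangs from the middle one. C8 and C9 each carry one hydrogen, C7 and C1 each carry two, and the furan is the one group other than hydrogen on the chain. The product holds a new five-membered carbon ring, closed by the C7-C1 bond and made of C7, C8, C9, C1 and the carbon that bears the furan. Its one ring double bond runs from C9 to the furan-bearing carbon, C7 and C1 are now ring methylene groups, and the positive charge is drawn on C8, which keeps its one hydrogen. The geometries come from B3LYP-D3(BJ)/def2-SVP; the barriers, electronic energies in the gas phase, count from the reactant at its lowest located minimum. The barrier of this step: 16.1 kcal/mol at B3LYP-D3(BJ)/def2-SVP; 16.4 kcal/mol at B3LYP-D3(BJ)/def2-TZVP; the move, +0.3 kcal/mol. In its class, 39 steps computed alike, the same change comes to 0.0 kcal/mol in the median and to between -0.6 kcal/mol and +0.5 kcal/mol in eight of ten: this step lies inside that span. A small median move, 0.0 kcal/mol: on a next step of this class computed alike allow for 0.6 kcal/mol around the barrier at B3LYP-D3(BJ)/def2-SVP with the median added: so near the sum came to the barrier at B3LYP-D3(BJ)/def2-TZVP in eight of ten or more of these steps. For this step too the sum came within the allowance: 16.1 kcal/mol, 0.3 kcal/mol from its barrier at B3LYP-D3(BJ)/def2-TZVP.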